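Let us start with the groups on the reacting atoms in `C[C:5]1=[N+:9]([O-:2])CCC1.C/[CH:7]=[CH:6]\C=O>>C[C@:5]12CCC[N:9]1[O:2][C@@H:6](C=O)[C@H:7]2C`. In the five-membered ring of the first partner, C5 carries a methyl group and is bonded to N9, and N9 carries O2. The drawing puts a formal positive charge on N9 and a formal negative charge on O2. On the second partner, C7 carries a methyl group and C6 a formyl group, and these two carbons share the double bond. Reading across the arrow, two bonds form, C5-C7 and O2-C6. C7-C6 drops to a single bond. C5-N9 drops to a single bond too. The step drawn here, read from left to right, is a 1,3-dipolar cycloaddition of a nitrone to an alkene.

At the saddle point the reacting atoms form a ring of five atoms, and the structure is endo, with the formyl group as reference group, and s-cis. We have this saddle point and the minima on both sides optimised at B3LYP-D3(BJ)/def2-SVP in the gas phase, and every other level here is a single point on those geometries. How high is the barrier at each level? What does the dispersion term do to it? How far, and in which direction, does the barrier shift as we leave the geometry's own level?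

We need a common footing before any energy appears. What follows is electronic energy at B3LYP-D3(BJ)/def2-SVP in the gas phase, with each barrier counted from the separated molecules, wherever nothing else is named.

We take the dispersion term to begin with, as the calculation has it: at B3LYP-D3(BJ)/def2-SVP, in electronic energy, the D3(BJ) dispersion term lowers the barrier, counted from the separated molecules, by 10.7 kcal/mol. Next on the board, from B3LYP-D3(BJ)/def2-SVP to M06-2X/def2-TZVP//B3LYP-D3(BJ)/def2-SVP the barrier, counted from the separated molecules, rises by 7.3 kcal/mol; both barriers are in electronic energy in the gas phase. For the remaining level, from B3LYP-D3(BJ)/def2-SVP to PBE0-D3(BJ)/def2-SVP//B3LYP-D3(BJ)/def2-SVP the barrier, counted from the separated molecules, falls by 1.7 kcal/mol; both barriers are in electronic energy in the gas phase.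

Now the heights themselves, level by level, in the same sequence. In the calculation, keeping the structures of the saddle point and of the minima on both sides as B3LYP-D3(BJ)/def2-SVP gave them, the barrier in electronic energy above the separated molecules in the gas phase is 6.9 kcal/mol at B3LYP-D3(BJ)/def2-SVP, 17.6 kcal/mol at B3LYP/def2-SVP, 14.2 kcal/mol at M06-2X/def2-TZVP and 5.2 kcal/mol at PBE0-D3(BJ)/def2-SVP.

What about the two ends of the step, the separated molecules on the left and the bicyclic product on the right? The geometry's own level gives a -19.3 kcal/mol reaction energy between the separate, relaxed molecules of the two sides, in electronic energy at B3LYP-D3(BJ)/def2-SVP in the gas phase. The first single point on the same structures gives a -9.3 kcal/mol reaction energy between the separate, relaxed molecules of the two sides, in electronic energy at B3LYP/def2-SVP//B3LYP-D3(BJ)/def2-SVP in the gas phase. The second comes out with a -24.9 kcal/mol reaction energy between the separate, relaxed molecules of the two sides, in electronic energy at M06-2X/def2-TZVP//B3LYP-D3(BJ)/def2-SVP in the gas phase. The third comes out with a -25.7 kcal/mol reaction energy between the separate, relaxed molecules of the two sides, in electronic energy at PBE0-D3(BJ)/def2-SVP//B3LYP-D3(BJ)/def2-SVP in the gas phase.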